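Reacting atoms as drawn: on the carbodiimide `COC(OC)[N:4]=[C:5]=[N:6]C`, N6 carries a methyl group and N4 carries a carbon bearing two methoxy groups and one hydrogen, while C5 between them is bonded to those two nitrogens alone. On the acid `C[C:1](=[O:7])[OH:2]`, C1 carries a methyl group, O7 is the carbonyl oxygen and O2 is the hydroxyl oxygen, with H2 on O2. Whole step: `COC(OC)[N:4]=[C:5]=[N:6]C.C[C:1](=[O:7])[OH:2]>>COC(OC)/[N:4]=[C:5](/[NH:6]C)[O:7][C:1](C)=[O:2]`. The step drawn here, read from left to right, is an addition of a carboxylic acid to a carbodiimide over a ring of six, giving the O-acylisourea. Left side: two separate molecules, the carbodiimide with C5 double-bonded to both N4 and N6, the acid with C1 double-bonded to O7 and single-bonded to O2. Right side: one molecule, the two joined through O7. New on the product side are two bonds, C5-O7 and N6-H2. Gone is one bond, O2-H2, and H2 passes from O2 to N6. C5-N6 drops to a single bond, O7-C1 drops to a single bond, and C1-O2 rises to a double bond. In the product, C5 carries three heteroatoms: N4, N6 and O7. N6 carries the methyl group, the former H2 and C5. O7 bridges C5 and C1, and O2 is now the carbonyl oxygen on C1. A reaction energy is the difference between the separate, relaxed molecules of the two sides; the energies are electronic, in the gas phase; both levels are run on one set of geometries, from B3LYP-D3(BJ)/def2-SVP. For this step the calculation gives a reaction energy of -21.7 kcal/mol at B3LYP-D3(BJ)/def2-SVP and of -19.5 kcal/mol at ωB97M-V/def2-TZVP; the shift is +2.2 kcal/mol. In this class, with 49 steps counted, the shift has its median at +2.3 kcal/mol; +2.0 kcal/mol to +3.1 kcal/mol holds eight of ten; among those counted, this step lies inside that span. With a further step of this class in hand, the class's rule gives that step's reaction energy at ωB97M-V/def2-TZVP as the one at B3LYP-D3(BJ)/def2-SVP plus 2.3 kcal/mol, usually to within 0.8 kcal/mol (how far that span reaches from its median); what the margin covers is the shift's spread among the counted steps, not the error of either level. Worked on this step, -21.7 kcal/mol plus 2.3 kcal/mol makes -19.4 kcal/mol; at ωB97M-V/def2-TZVP the calculation gives -19.5 kcal/mol; the difference, 0.1 kcal/mol, is inside the margin.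

How often such an estimate holds was counted on some computed cases of the class; for further cases it may hold less often.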